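`O[C:2]1([CH3:3])OC[C:5]1(O)[OH:8]`

C2 carries a hydroxyl group, the ring oxygen and the methyl carbon C3, which holds H3. Next to it in the four-membered ring stands C5, with two hydroxyl groups, one of them O8-H8, and the ring methylene group. The step as drawn is `O[C:2]1([CH3:3])OC[C:5]1(O)[OH:8]>>O[CH:2](OC[C:5](O)=[O:8])[CH3:3]`. The new bonds are C3-H8 and C2-H3. O8-H8 breaks, C2-C5 breaks and C3-H3 breaks. C5-O8 rises to a double bond. C2-C5 is a ring bond, so the four-membered ring opens.

The forecaster reasoned that lone pairs on the oxygens of C5 would push C2-C5 open. It expected C2-C5 to change before O8-H8. The forecaster thought O8-H8 would be tied to the later hydrogen shuffle. The forecaster pictured C3 as a hydrogen shuttle for H8 and H3. The forecaster reasoned that such a relay through a saturated carbon would be costly, because a methyl carbon would offer no lone pair for a proton and no low-lying empty orbital for a hydride. The transition state should lie midway along the path. The path should run in two stages, with ring opening and then the coupled hydrogen transfers.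

Barriers are counted from the minimum at the reactant end of the path; unless something else is named they are given in electronic energy, in the gas phase, at B3LYP-D3(BJ)/def2-SVP. Throughout, by bond order is meant the Wiberg bond order in the IAO basis.

Look at the atoms around C3, with H3 and the former H8 beside it: 2% into the stretch of the path in which the bonds change, the electronic energy at B3LYP-D3(BJ)/def2-SVP in the gas phase stands at 37.0 kcal/mol above the minimum at the reactant end of the path; C3-H8 is 1.76 Å long (bond order 0.09), C2-H3 is 1.83 Å long (0.03), O8-H8 is 0.99 Å long (0.76), C2-C5 is 1.58 Å long (0.88), C3-H3 is 1.11 Å long (0.89).

Where does the transition state lie? The transition state comes at 53% of the stretch of the path in which the bonds change. As for its position, the blind forecast that the transition state would be central holds: judged by how far the bond changes have come at the transition state, 59% on average (under 40% early, over 60% late), the transition state is central; the per cent of the stretch says where it lies on the way, which is another measure.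

How high is the saddle point? The calculation gives a 94.4 kcal/mol barrier in electronic energy above the minimum at the reactant end of the path at ωB97M-V/def2-TZVP//B3LYP-D3(BJ)/def2-SVP in the gas phase. The path's own energies give an 89.0 kcal/mol barrier in electronic energy above the minimum at the reactant end of the path at B3LYP-D3(BJ)/def2-SVP in the gas phase. The blind forecast of 55.0 kcal/mol for the barrier in electronic energy above the minimum at the reactant end of the path at B3LYP-D3(BJ)/def2-SVP in the gas phase lies 34.0 kcal/mol under the calculated value.

Do the bonds change together or one after the other? The blind forecast that C2-C5 would change before O8-H8 along the path does not hold: along the path O8-H8 changes before C2-C5. O8-H8 reaches half of its change at 24% of the stretch of the path in which the bonds change, and C2-C5 reaches half of its change at 62% of that stretch.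

How do O8-H8 and C2-C5 stand at the transition state? At the transition state, O8-H8 is further along than C2-C5.

And the two bonds at C3? Along the path C3-H8 changes before C3-H3. C3-H8 reaches half of its change at 27% of the stretch of the path in which the bonds change, and C3-H3 reaches half of its change at 48% of that stretch.

Now the shape of the path. The blind forecast that the path would run in two stages does not hold: along the path the bonds change in one stage.

The next atoms to look at are C2 and H3: 77% into the stretch of the path in which the bonds change, the electronic energy at B3LYP-D3(BJ)/def2-SVP in the gas phase stands at 72.9 kcal/mol above the minimum at the reactant end of the path; C3-H8 is 1.11 Å long (bond order 0.86), C2-H3 is 1.14 Å long (0.72), O8-H8 is 1.75 Å long (0.07), C2-C5 is 1.98 Å long (0.25), C3-H3 is 1.58 Å long (0.10).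

The point at 77% of that stretch is not the path's end: its energy stands 98.3 kcal/mol above the minimum at the product end of the path. The step has a reaction energy of -25.4 kcal/mol in electronic energy between the minima at the two ends of the path at B3LYP-D3(BJ)/def2-SVP in the gas phase.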